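Acetoxy and methyl groups sit on or next to the reacting atoms of the step `CC(=O)O[C:1]1=[CH:5][C@H:6](C)[S:4](=O)(=O)[CH2:9]1>>CC(=O)O[C:1](/[CH:5]=[CH:6]/C)=[CH2:9].O=[S:4]=O`. The step drawn here, read from left to right, is a cheletropic loss of sulfur dioxide from a 3-sulfolene to a diene. The reactant is a five-membered ring of four carbons and one sulfur. Its sulfur, S4, carries two oxo oxygens and is bonded to C6 and C9. C6 is a stereocentre that bears a methyl group and one hydrogen, and C9 is a methylene carbon. C1, the ring carbon bonded to C9, carries the acetoxy group through its oxygen and is double-bonded to C5, which bears one hydrogen. The product side has two separate molecules. One is sulfur dioxide, `O=[S:4]=O`, made up of S4 and its two oxygens. The other is the open-chain diene `[CH2:9]=[C:1](/[CH:5]=[CH:6]/C)OC(C)=O`. The bonds that are gone are C6-S4 and C9-S4, and no bond joins two atoms that were apart in the reactant. C1-C9 rises to a double bond, C6-C5 rises to a double bond, and C5-C1 drops to a single bond. In the diene, C9 is a methylene end and C6 is no stereocentre, and the C6-C5 double bond is drawn trans. The comparison is of electronic energies in the gas phase; one set of geometries, optimised at B3LYP-D3(BJ)/def2-SVP, serves both levels; by reaction energy is meant the difference between the separate, relaxed molecules of the two sides. The reaction energy of this step is 6.9 kcal/mol at B3LYP-D3(BJ)/def2-SVP, 11.9 kcal/mol at B3LYP-D3(BJ)/def2-TZVP: the reaction energy shifts by +5.0 kcal/mol. In this class, with 493 steps counted, the shift has its median at +4.1 kcal/mol; +2.3 kcal/mol to +5.6 kcal/mol holds eight of ten; this step, one of those counted, lies inside that span. With a further step of this class in hand, the class's rule gives its reaction energy at B3LYP-D3(BJ)/def2-TZVP as the one at B3LYP-D3(BJ)/def2-SVP plus 4.1 kcal/mol, usually to within 1.8 kcal/mol (how far the span above reaches from its median); that margin is on the change of level alone. For this step the rule yields 6.9 kcal/mol plus 4.1 kcal/mol, that is 11.0 kcal/mol; at B3LYP-D3(BJ)/def2-TZVP the calculation gives 11.9 kcal/mol, a gap of 0.9 kcal/mol, inside the margin.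

How often such an estimate holds was counted on some computed cases of the class; for further cases it may hold less often.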